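I start at the reactant end of the path, with the two partners as drawn. The reaction is `C/[N+:8]([CH2-:2])=[CH:1]/C.C[CH:4]=[CH2:6]>>C[N:8]1[CH2:2][CH2:6][C@H:4](C)[C@@H:1]1C`. The step drawn here, read from left to right, is a 1,3-dipolar cycloaddition of an azomethine ylide to an alkene.

I take the left partner, `C/[N+:8]([CH2-:2])=[CH:1]/C`, atom by atom. N8 carries the positive charge and a methyl group. N8 has a double bond to C1 and a single bond to C2. C2 is a methylene end and carries the negative charge. C1 carries a methyl group and a hydrogen. That is settled.

Now the right partner, `C[CH:4]=[CH2:6]`. C4 and C6 share the double bond. C4 carries the methyl group. C6 is the methylene end.

Next the product, `C[N:8]1[CH2:2][CH2:6][C@H:4](C)[C@@H:1]1C`. I read the new connections off the labels. C1 is joined to C4. C2 is joined to C6. So a ring closes, and it holds five atoms: N8, C1, C4, C6 and C2. Two bonds form, C1-C4 and C2-C6. C1-N8 drops to a single bond. C4-C6 drops to a single bond. The formal charges on N8 and C2 are gone from the drawing. The path I follow is the exo one.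

That is my map. The course of the reaction is still open, so I fix my conventions now. Energies are given in electronic energy at B3LYP-D3(BJ)/def2-SVP in the gas phase and a barrier is counted from the complex of the two partners, unless something else is named. The bond orders are of Wiberg's kind, in the IAO basis and the charges are IAO charges.

I look at C1-C4 and C2-C6. In the calculation, the point at 2% of the stretch of the path in which the bonds change has an electronic energy at B3LYP-D3(BJ)/def2-SVP in the gas phase of 1.6 kcal/mol above the complex of the two partners, with 2.83 Å for C1-C4 (bond order 0.08), 2.84 Å for C2-C6 (0.09).

Where does the transition state lie? The transition state is reached at 34% of the stretch of the path in which the bonds change.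

How high is the climb to it? The computed climb is a 5.1 kcal/mol barrier in electronic energy above the complex of the two partners at B3LYP-D3(BJ)/def2-SVP in the gas phase. Beside it stands a 7.1 kcal/mol barrier in electronic energy above the complex of the two partners at ωB97M-V/def2-TZVP//B3LYP-D3(BJ)/def2-SVP in the gas phase.

How far have C1-C4 and C2-C6 come there? Early or late is judged here by the bond orders: on average the two forming bonds have come 26% of their way at the transition state (early under 40%, late over 60%), which makes it early; the place on the way, in per cent of the stretch, is a second measure.

Which of the two has come further? C2-C6 and C1-C4 are about equally far along at the transition state.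

And along the path, do they change together or one after the other? Along the path C2-C6 and C1-C4 change together.

Where does each reach the middle of its change? C1-C4 reaches half of its change at 52% of the stretch of the path in which the bonds change, and C2-C6 reaches half of its change at 51% of that stretch. Along the path the bonds change in one stage.

I go on to C1-C4 and C2-C6 once more. Then the point at 96% of the stretch of the path in which the bonds change has an electronic energy at B3LYP-D3(BJ)/def2-SVP in the gas phase of 46.3 kcal/mol below the complex of the two partners, with 1.73 Å for C1-C4 (bond order 0.90), 1.68 Å for C2-C6 (0.95). At 96% of that stretch the path is not yet at its end: the energy there lies 14.1 kcal/mol above the minimum at the product end of the path. The calculation gives a reaction energy that comes to -60.4 kcal/mol in electronic energy between the minima at the two ends of the path at B3LYP-D3(BJ)/def2-SVP in the gas phase.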